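`CO[C:6]1=[CH:2][C@H:7](c2ccccc2)[O:1][C:5](=O)[CH2:9]1`

In the reactant, the ring oxygen O1 links the carbonyl carbon C5 to C7, and C7 carries a phenyl group. The methylene carbon C9 stands between C5 and C6, while C6 carries a methoxy group and is double bonded to C2. The reaction as drawn is `CO[C:6]1=[CH:2][C@H:7](c2ccccc2)[O:1][C:5](=O)[CH2:9]1>>CO[C:6](/[CH:2]=[CH:7]/c1ccccc1)=[CH2:9].O=[C:5]=[O:1]`. As drawn, from left to right, this step is a retro-hetero-Diels-Alder loss of carbon dioxide from a 3,6-dihydro-2-pyranone to a diene. C9-C5 and C7-O1 break, and C2-C7 rises to a double bond. C6-C2 drops to a single bond, and C9-C6 and C5-O1 rise to double bonds.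

The forecaster reasoned that trading two sigma bonds for pi bonds in one motion would be costly. It also thought the reverse addition of carbon dioxide to a diene very unfavourable. The phenyl group on C7 should ease the climb by letting C7-O1 lengthen ahead of C9-C5. The methoxy group on C6 should donate electron density as C9-C5 loosens. The forecaster judged that carbon dioxide and the extended conjugated diene would outweigh the two lost sigma bonds. It concluded that the step would run clearly downhill.

Unless something else is named, an energy here is an electronic energy at ωB97M-V/def2-TZVP on geometries from B3LYP-D3(BJ)/def2-SVP in the gas phase, and a barrier is counted from the reactant at its lowest located minimum. The calculation gives a barrier in electronic energy above the reactant at its lowest located minimum at ωB97M-V/def2-TZVP//B3LYP-D3(BJ)/def2-SVP in the gas phase that comes to 31.6 kcal/mol. The blind forecast of 35.0 kcal/mol for the barrier in electronic energy above the reactant at its lowest located minimum at ωB97M-V/def2-TZVP//B3LYP-D3(BJ)/def2-SVP in the gas phase was 3.4 kcal/mol too high.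

The same saddle point can be quoted in other kinds of energy. The first of these brings a barrier in electronic energy with zero-point energy above the reactant at its lowest located minimum at ωB97M-V/def2-TZVP//B3LYP-D3(BJ)/def2-SVP in the gas phase that comes to 29.9 kcal/mol. Enthalpy comes next, with a barrier in enthalpy above the reactant at its lowest located minimum at ωB97M-V/def2-TZVP//B3LYP-D3(BJ)/def2-SVP in the gas phase that comes to 30.0 kcal/mol. The free energy of activation is the difference in free energy between the saddle point and the reactant, the quantity that enters a rate expression. On that footing the step has a barrier in free energy (harmonic, 1 atm) above the reactant at its lowest located minimum at ωB97M-V/def2-TZVP//B3LYP-D3(BJ)/def2-SVP in the gas phase that comes to 29.7 kcal/mol. With the treatment of the low modes and the standard state both changed, the step has a barrier in free energy (low modes after Grimme, 1 M) above the reactant at its lowest located minimum at ωB97M-V/def2-TZVP//B3LYP-D3(BJ)/def2-SVP in the gas phase that comes to 29.7 kcal/mol.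

The geometries can also stay fixed while the method for the energy is exchanged. On the geometries optimised at B3LYP-D3(BJ)/def2-SVP, the saddle point's and those of the minima on both sides, the barrier in electronic energy above the reactant at its lowest located minimum in the gas phase comes to 26.1 kcal/mol at B3LYP-D3(BJ)/def2-SVP, 24.4 kcal/mol at B3LYP/6-31G(d), 33.2 kcal/mol at M06-2X/def2-TZVP, 27.7 kcal/mol at PBE0-D3(BJ)/def2-TZVP and 31.6 kcal/mol at ωB97M-V/def2-TZVP.

Continuum models of the solvent come last among the variations. Going from the gas phase to a conductor-like polarizable continuum model of acetonitrile at B3LYP-D3(BJ)/def2-SVP, in electronic energy, lowers the barrier, counted from the reactant at its lowest located minimum, by 6.6 kcal/mol, and going from the gas phase to a conductor-like polarizable continuum model of toluene at B3LYP-D3(BJ)/def2-SVP, in electronic energy, lowers the barrier, counted from the reactant at its lowest located minimum, by 3.5 kcal/mol.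

The step closes with a reaction energy of -7.1 kcal/mol in electronic energy between the minima at the two ends of the path at ωB97M-V/def2-TZVP//B3LYP-D3(BJ)/def2-SVP in the gas phase. Full separation brings a reaction energy of -0.1 kcal/mol in electronic energy between the separate, relaxed molecules of the two sides at ωB97M-V/def2-TZVP//B3LYP-D3(BJ)/def2-SVP in the gas phase. The blind forecast of -16.0 kcal/mol for the reaction energy in electronic energy between the separate, relaxed molecules of the two sides at ωB97M-V/def2-TZVP//B3LYP-D3(BJ)/def2-SVP in the gas phase was 15.9 kcal/mol too low.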